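Let us put the step on the board: `C(=O)(OCC)N1CC[C@H]2[C@@H]1[C@H](C(O2)=O)C[CH:3]=[CH2:7].[N+:6](#[C:8]C1CCCCC1)[O-:2]>>CCOC(=O)N1CC[C@H]2[C@@H]1[C@@H](C[C@@H:3]1[O:2][N:6]=[C:8](C3CCCCC3)[CH2:7]1)C(O2)=O`. We look at what sits on the reacting atoms. In the substrate, C3 is the inner carbon of the alkene; it carries one hydrogen and a methylene group that ties it to the lactone ring. That ring is fused to a second five-membered ring, whose nitrogen bears the ethyl carbamate group. C7 is the terminal carbon of the alkene, a methylene end. In the cyclohexyl nitrile oxide, C8 carries the cyclohexyl ring and is triply bonded to N6, which has a formal positive charge, and O2 on N6 has a formal negative charge.

Now we ask what has to change. As drawn, C7-C8 forms and C3-O2 forms. C7-C3 becomes single, and C8-N6 drops to a double bond. The product carries a new five-membered ring. As drawn, the step is a cycloaddition of a nitrile oxide to a terminal alkene.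

Some questions stand open for us. How long are the two new bonds at the saddle point? How much bond order does each one carry there? Which way has charge moved between the two partners? The source of both energies and geometries is a neural network potential, OrbMol v2. The potential aims to copy ωB97M-V with def2-TZVPD. Geometries and energies both include a correction from a small network taught on like steps at the potential's target DFT level.

The saddle point shows 2.13 Å for C7-C8 and 2.29 Å for C3-O2 in the transition state. For comparison, the product has C7-C8 measuring 1.51 Å at the end of the path and a C3-O2 distance of 1.45 Å at the path's product end. One convention for what comes next: Wiberg bond orders and charges are those of GFN2-xTB. The computation finds a C7-C8 bond order of 0.29 at the transition state and a C3-O2 bond order of 0.20. The same structure has a C7-C3 bond order of 1.67, a C8-N6 bond order of 2.10 and an N6-O2 bond order of 1.35. As for the charge, the substrate has given up electron density at the saddle point, and the cyclohexyl nitrile oxide has taken up electron density at the transition state.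

What is the barrier? We turn to energy: gas-phase electronic energy is meant, counted from the partners' complex. For this step the calculation gives an activation barrier of 17.5 kcal/mol. And the step as a whole? Here we have an energy of reaction of -41.7 kcal/mol between the two end minima. The start is one located arrangement of the partners, in one conformer, which need not be the lowest.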